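Note to self, on what "the barrier" means for one saddle point. As drawn: `CS[C:3](=[S:2])[O:5][c:1]1ccc(-c2ncco2)cc1>>CS[C:3]([S:2][c:1]1ccc(-c2ncco2)cc1)=[O:5]`. On the left, C1, a carbon of the benzene ring, is bonded to O5, and O5 is bonded to C3. C3 carries S2 as a double bond and also holds a methylsulfanyl group. The benzene ring carries, in the para position, a five-membered ring with one nitrogen and one oxygen. On the right, C1 is bonded to S2, and C3 holds O5 as a double bond. So C1-S2 forms and C1-O5 breaks. O5-C3 rises to a double bond and C3-S2 drops to a single bond.

As drawn, from left to right, this step is a 1,3 shift of an aryl group from oxygen to sulfur in O-aryl thiono compounds.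

Open questions for this one saddle point: how high is it, counted from where, and how far does the number move when only the level of theory changes?

Ground rules for everything below: the setting, unless another is named: electronic energy, ωB97M-V/def2-TZVP//B3LYP-D3(BJ)/def2-SVP, the gas phase, with a barrier measured from the reactant at its lowest located minimum. For this step the calculation finds a barrier of 40.7 kcal/mol at ωB97M-V/def2-TZVP//B3LYP-D3(BJ)/def2-SVP in the gas phase, in electronic energy, above the reactant at its lowest located minimum.

Where else can the count start? The minimum at the reactant end of the path is a starting point of its own, and from there the saddle point stands at a barrier of 40.7 kcal/mol at ωB97M-V/def2-TZVP//B3LYP-D3(BJ)/def2-SVP in the gas phase, in electronic energy, above the minimum at the reactant end of the path.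

Now keep the structures and swap the level. One set of structures, the saddle point and the minima on both sides as optimised at B3LYP-D3(BJ)/def2-SVP, gives a barrier in electronic energy above the reactant at its lowest located minimum in the gas phase of 39.5 kcal/mol at B3LYP-D3(BJ)/def2-SVP, 37.9 kcal/mol at PBE0-D3(BJ)/def2-TZVP, 43.5 kcal/mol at ωB97X-D/def2-SVP, 41.2 kcal/mol at ωB97X-D/def2-TZVP and 40.7 kcal/mol at ωB97M-V/def2-TZVP. Next, each shift against the level that produced the geometries. Start with the first of three: set against B3LYP-D3(BJ)/def2-SVP, PBE0-D3(BJ)/def2-TZVP//B3LYP-D3(BJ)/def2-SVP lowers the barrier, counted from the reactant at its lowest located minimum, by 1.6 kcal/mol; both barriers are in electronic energy in the gas phase. The second goes like this: set against B3LYP-D3(BJ)/def2-SVP, ωB97X-D/def2-SVP//B3LYP-D3(BJ)/def2-SVP raises the barrier, counted from the reactant at its lowest located minimum, by 4.0 kcal/mol; both barriers are in electronic energy in the gas phase. And the third: set against B3LYP-D3(BJ)/def2-SVP, ωB97X-D/def2-TZVP//B3LYP-D3(BJ)/def2-SVP raises the barrier, counted from the reactant at its lowest located minimum, by 1.7 kcal/mol; both barriers are in electronic energy in the gas phase.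

Finally, where the step leads, with the aryl group now on sulfur. The step has a reaction energy of -14.6 kcal/mol at ωB97M-V/def2-TZVP//B3LYP-D3(BJ)/def2-SVP in the gas phase, in electronic energy, between the minima at the two ends of the path. It also has a reaction energy of -13.4 kcal/mol at B3LYP-D3(BJ)/def2-SVP in the gas phase, in electronic energy, between the minima at the two ends of the path.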